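Notes to self on the ring closure `C/[C:7]([N:5]=[C:3]=O)=[N:4]/[CH:8]=[CH2:2]>>C[C:7]1=[N:5][C:3](=O)[CH2:2][CH:8]=[N:4]1`. Start with what sits on the reacting atoms. In `[CH2:2]=[CH:8]/[N:4]=[C:7](/C)[N:5]=[C:3]=O` the chain runs C2, C8, N4, C7, N5, C3. C2 is a terminal methylene end, and C8 next to it carries one hydrogen. C7 carries a methyl group and sits between the two nitrogens N4 and N5. C3 is the carbon of the isocyanate group and keeps its oxygen throughout.

One new bond, C2-C3, forms, and it closes the ring of `C[C:7]1=[N:5][C:3](=O)[CH2:2][CH:8]=[N:4]1`. The drawn double bonds along the chain shift by one position, with the last giving way to the new single bond. C2-C8 drops to a single bond. C8-N4 rises to a double bond. C7-N4 drops to a single bond. C7-N5 rises to a double bond. C3-N5 drops to a single bond. At the transition state the reacting atoms form a ring of six.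

What would one say with the structures alone? The forecaster pictured a six-electron electrocyclic closure of a triene with heteroatoms in the chain. It reasoned that such a closure should pass through a single pericyclic transition state with no intermediate. The forecaster thought the isocyanate carbon C3 would be strongly electrophilic, and it thought the oxygen on C3 could take up the electron density arriving from C2. It reasoned that N4 and the methyl group on C7 would push density toward C2. The forecaster argued that this polar help should bring the barrier below that of an all-carbon triene closure. It expected the step to run downhill, and it reasoned that a downhill closure of this kind should have its transition state roughly midway along.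

Conventions, so I do not mix things up later: energies are given in electronic energy at B3LYP-D3(BJ)/def2-SVP in the gas phase, unless something else is named, and a barrier is counted from the minimum at the reactant end of the path. Also, charges are IAO charges and bond orders are Wiberg bond orders in the IAO basis.

Now along the path, watching the gap between the methylene end and the isocyanate carbon. Near the reactant end, 2% into the stretch of the path in which the bonds change, the electronic energy at B3LYP-D3(BJ)/def2-SVP in the gas phase stands at 4.6 kcal/mol above the minimum at the reactant end of the path; C2-C3 is 2.47 Å long (bond order 0.07).

Next thing to look at is where the top of the hill lies. On that, the transition state lies at 58% of the stretch of the path in which the bonds change. Position: the blind forecast that the transition state would be central holds: judged by how far the bond changes have come, the transition state is central.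

How high is the top? The climb comes out as a 16.0 kcal/mol barrier in electronic energy above the minimum at the reactant end of the path at B3LYP-D3(BJ)/def2-SVP in the gas phase. The single point on the same geometry has a 16.9 kcal/mol barrier in electronic energy above the minimum at the reactant end of the path at ωB97M-V/def2-TZVP//B3LYP-D3(BJ)/def2-SVP in the gas phase. Against the calculated height, the blind forecast of 22.0 kcal/mol for the barrier in electronic energy above the minimum at the reactant end of the path at B3LYP-D3(BJ)/def2-SVP in the gas phase came out 6.0 kcal/mol too high.

Then the product side, where the thing to check is the new ring bond. There, 99% into the stretch of the path in which the bonds change, the electronic energy at B3LYP-D3(BJ)/def2-SVP in the gas phase stands at 3.5 kcal/mol above the minimum at the reactant end of the path; C2-C3 is 1.57 Å long (bond order 0.90).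

The blind forecast that the path would run in one stage holds: the path runs in one stage.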